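`COC[C@@:7]1([N+:6](=[O:1])[O-:9])CCCCC[CH2:8]1`

C7 is a ring carbon that carries two groups, a nitro group through N6 and a methoxymethyl group. Its ring neighbour C8 carries H8, and the two oxygens O1 and O9 stand on N6. The ring of the reactant has seven carbon atoms. The step as drawn is `COC[C@@:7]1([N+:6](=[O:1])[O-:9])CCCCC[CH2:8]1>>COC[C:7]1=[CH:8]CCCCC1.[N:6](=[O:1])[OH:9]`. The step drawn here, read from left to right, is a five-centre loss of nitrous acid from a nitroalkane.

Which bonds have to change? The H8-C8 bond breaks and the H8-O9 bond forms, and C7-N6 breaks in the same step. C8-C7 rises to a double bond. The drawing settles this much and leaves three matters open: how high the saddle point stands, what the kind of energy does to that figure, and where the count begins.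

How high, then, is the saddle point between these structures? Unless something else is named, an energy here is an electronic energy at ωB97M-V/def2-TZVP on geometries from B3LYP-D3(BJ)/def2-SVP in the gas phase and a barrier is counted from the reactant at its lowest located minimum. The calculation finds a 47.8 kcal/mol barrier at ωB97M-V/def2-TZVP//B3LYP-D3(BJ)/def2-SVP in the gas phase, in electronic energy, above the reactant at its lowest located minimum.

What becomes of that figure once the vibrations enter? The climb comes out as a 42.6 kcal/mol barrier at ωB97M-V/def2-TZVP//B3LYP-D3(BJ)/def2-SVP in the gas phase, in electronic energy with zero-point energy, above the reactant at its lowest located minimum. Next stands a 42.9 kcal/mol barrier at ωB97M-V/def2-TZVP//B3LYP-D3(BJ)/def2-SVP in the gas phase, in enthalpy, above the reactant at its lowest located minimum. Then comes a 42.5 kcal/mol barrier at ωB97M-V/def2-TZVP//B3LYP-D3(BJ)/def2-SVP in the gas phase, in free energy (harmonic, 1 atm), above the reactant at its lowest located minimum.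

And the soft vibrations? The treatment of low modes after Grimme gives each vibration an entropy between that of a harmonic oscillator and that of a free rotor, closer to the rotor the softer the vibration, while zero-point energy and enthalpy stay harmonic. For this saddle point, that treatment yields a 42.3 kcal/mol barrier at ωB97M-V/def2-TZVP//B3LYP-D3(BJ)/def2-SVP in the gas phase, in free energy (low modes after Grimme, 1 atm), above the reactant at its lowest located minimum.

What does the standard state contribute? The remaining two figures are a 42.5 kcal/mol barrier at ωB97M-V/def2-TZVP//B3LYP-D3(BJ)/def2-SVP in the gas phase, in free energy (harmonic, 1 M), above the reactant at its lowest located minimum and a 42.3 kcal/mol barrier at ωB97M-V/def2-TZVP//B3LYP-D3(BJ)/def2-SVP in the gas phase, in free energy (low modes after Grimme, 1 M), above the reactant at its lowest located minimum.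

From where is the climb counted? The path begins at a minimum of its own at the reactant end, and that minimum is a second starting point. Counted from there, the saddle point stands at a 42.1 kcal/mol barrier at ωB97M-V/def2-TZVP//B3LYP-D3(BJ)/def2-SVP in the gas phase, in electronic energy, above the minimum at the reactant end of the path.

Where does the step lead? The step has a reaction energy of 8.3 kcal/mol at ωB97M-V/def2-TZVP//B3LYP-D3(BJ)/def2-SVP in the gas phase, in electronic energy, between the minima at the two ends of the path. It also has a reaction energy of 9.5 kcal/mol at B3LYP-D3(BJ)/def2-SVP in the gas phase, in electronic energy, between the minima at the two ends of the path.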